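Start with what you can read off the drawing: `CCOc1cc[n:8]cc1.C[CH2:6][Cl:5]>>CCOc1cc[n+:8]([CH2:6]C)cc1.[Cl-:5]`. N8 is a ring nitrogen in a six-membered ring, with two ring carbons as its neighbours and no substituent of its own. The ethoxy group sits on the ring carbon across from N8. On the other partner, C6 is a methylene carbon that carries a methyl group and Cl5. What changes? Two bonds: N8-C6 forms and C6-Cl5 breaks. N8 ends up with a formal positive charge, and Cl5 ends up as a free anion.

As drawn, from left to right, this step is a Menshutkin-type alkylation of an azine at nitrogen by an alkyl halide.

How high is the barrier of this step? And when somebody quotes that barrier, which kind of energy do they mean, and where does their count begin? Let us fix a convention first: the level is ωB97M-V/def2-TZVP//B3LYP-D3(BJ)/ma-def2-SVP (with p functions on hydrogen) in a conductor-like polarizable continuum model of acetonitrile and the energies are given in electronic energy, unless something else is named; a barrier is counted from the separated molecules; the geometries were optimised in that medium too. For this saddle point the calculation finds a barrier of 19.8 kcal/mol in electronic energy above the separated molecules at ωB97M-V/def2-TZVP//B3LYP-D3(BJ)/ma-def2-SVP (with p functions on hydrogen) in a conductor-like polarizable continuum model of acetonitrile.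

Now climb the ladder of energies, one rung at a time. The first rung carries a barrier of 19.8 kcal/mol in electronic energy with zero-point energy above the separated molecules at ωB97M-V/def2-TZVP//B3LYP-D3(BJ)/ma-def2-SVP (with p functions on hydrogen) in a conductor-like polarizable continuum model of acetonitrile. On the next rung you meet a barrier of 20.2 kcal/mol in enthalpy above the separated molecules at ωB97M-V/def2-TZVP//B3LYP-D3(BJ)/ma-def2-SVP (with p functions on hydrogen) in a conductor-like polarizable continuum model of acetonitrile.

The rung after that holds the quantity that rate theory places in the exponent, the gap between the transition state and its starting point. For this step you get a barrier of 29.8 kcal/mol in free energy (harmonic, 1 atm) above the separated molecules at ωB97M-V/def2-TZVP//B3LYP-D3(BJ)/ma-def2-SVP (with p functions on hydrogen) in a conductor-like polarizable continuum model of acetonitrile. What about the low modes? Their treatment after Grimme brings a barrier of 31.4 kcal/mol in free energy (low modes after Grimme, 1 atm) above the separated molecules at ωB97M-V/def2-TZVP//B3LYP-D3(BJ)/ma-def2-SVP (with p functions on hydrogen) in a conductor-like polarizable continuum model of acetonitrile. And the standard state? With harmonic modes the calculation has a barrier of 27.9 kcal/mol in free energy (harmonic, 1 M) above the separated molecules at ωB97M-V/def2-TZVP//B3LYP-D3(BJ)/ma-def2-SVP (with p functions on hydrogen) in a conductor-like polarizable continuum model of acetonitrile. With the Grimme treatment it has a barrier of 29.5 kcal/mol in free energy (low modes after Grimme, 1 M) above the separated molecules at ωB97M-V/def2-TZVP//B3LYP-D3(BJ)/ma-def2-SVP (with p functions on hydrogen) in a conductor-like polarizable continuum model of acetonitrile.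

So far, every count has begun at the separated molecules. Where else can it begin? The minimum at the reactant end of the path is a starting point of its own. Back on the bottom rung, you find a barrier of 21.4 kcal/mol in electronic energy above the complex of the two partners at ωB97M-V/def2-TZVP//B3LYP-D3(BJ)/ma-def2-SVP (with p functions on hydrogen) in a conductor-like polarizable continuum model of acetonitrile. The same zero carries a barrier of 24.2 kcal/mol in free energy (harmonic, 1 M) above the complex of the two partners at ωB97M-V/def2-TZVP//B3LYP-D3(BJ)/ma-def2-SVP (with p functions on hydrogen) in a conductor-like polarizable continuum model of acetonitrile.

How far apart do the two zeros lie?

Counted from the complex of the two partners the barrier in electronic energy at B3LYP-D3(BJ)/ma-def2-SVP (with p functions on hydrogen) in a conductor-like polarizable continuum model of acetonitrile is 1.9 kcal/mol higher than counted from the separated molecules. One caution: in a basis of this size each partner borrows the other's basis functions once the two are close, which lowers the complex and the transition state by a few kcal/mol against the separated molecules (basis-set superposition).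

Where does the step lead? It closes with a reaction energy of -25.6 kcal/mol in electronic energy between the minima at the two ends of the path at B3LYP-D3(BJ)/ma-def2-SVP (with p functions on hydrogen) in a conductor-like polarizable continuum model of acetonitrile. It also shows a reaction energy of -16.9 kcal/mol in electronic energy between the minima at the two ends of the path at ωB97M-V/def2-TZVP//B3LYP-D3(BJ)/ma-def2-SVP (with p functions on hydrogen) in a conductor-like polarizable continuum model of acetonitrile.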